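`[Cu:2]<-1([B:1]2OCC[O:3]2)(<-[C:5]2N(C=CN2c2c(C)cccc2C)c2c(C)cccc2C)<-[CH:4](C[NH:6]c2[nH]nc(N)c2C(Nc2ccc(OCC)cc2)=O)=[CH2:7]1`

Start with the organic partner, an allyl amine whose nitrogen carries a pyrazole ring with an amino group and an ethoxyphenyl amide, and whose alkene C4-C7 sits side-on on copper Cu2. You can follow the step here: `[Cu:2]<-1([B:1]2OCC[O:3]2)(<-[C:5]2N(C=CN2c2c(C)cccc2C)c2c(C)cccc2C)<-[CH:4](C[NH:6]c2[nH]nc(N)c2C(Nc2ccc(OCC)cc2)=O)=[CH2:7]1>>[Cu:2](<-[C:5]1N(C=CN1c1c(C)cccc1C)c1c(C)cccc1C)[C@H:4](C[NH:6]c1c(C(Nc2ccc(OCC)cc2)=O)c(N)n[nH]1)[CH2:7][B:1]1[O:3]CCO1`

In the starting complex Cu2 bears a dixylyl imidazolylidene carbene and a boryl group. What moves, then? The step is the shift of a boryl group from copper to the end carbon of a bound alkene. In the drawing C7-B1 forms, and Cu2-B1 and Cu2-C7 break. Behind both energies and geometries stands the neural network potential OrbMol v2; OrbMol v2 was fitted to ωB97M-V/def2-TZVPD, and a small network trained at this level on like steps corrected both geometries and energies. The complex was computed as a singlet throughout. This is a single step of the cycle, from a complex taken as formed. No other reactive group of the molecule was examined. The direction of addition was fixed by the drawing and not found by the calculation, and the direction that puts Cu2 on C7 is not part of this account.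

The forecaster had the drawing, the kind of step, the method and a note on the starting form, but no number. The forecaster reasoned that the carbene, a strong donor, kept the copper electron-rich and made the copper-boron bond highly nucleophilic, while its dixylyl flanks added only modest strain. It judged that the empty boron orbital, tamed by the two ring oxygens, belonged to a small, unhindered ring that could readily engage the end carbon C7. It argued against a very low barrier, for the unactivated alkene gave little stabilisation to developing carbanion character on C4. It then reasoned that a start already held side-on, with the boryl group beside C7, needed little reorganisation, and it expected an early-to-middle cyclic saddle. It expected boron on the less hindered end carbon and copper on C4, with a strong boron-carbon bond, a copper-alkyl bond and a relaxed, nearly linear copper making the step clearly exothermic. It judged that the copper-boron bond at the saddle was stretched but unbroken, for boron still bridged toward the metal while engaging C7.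

What did the calculation give? Gas-phase electronic energy is meant, counted from the starting form. It gives a barrier that comes to 10.1 kcal/mol. A single initial conformer lies behind the barrier. The guess of 11.0 kcal/mol for the barrier ended up 0.9 kcal/mol too high. The step ends 26.3 kcal/mol below its start. You pay 36.4 kcal/mol for the reverse step. On the end minus the start the forecaster gave -24.0 kcal/mol, which is 2.3 kcal/mol too high.

Now, what about the bonds to the metal? In the reactant form Cu2-B1 is 2.04 Å, at the transition state 2.07 Å. The guess for Cu2-B1 in the transition state, 2.17 Å, lay 0.10 Å too long. In the reactant form Cu2-C7 is 2.00 Å, at the transition state 1.99 Å, in the product form 3.00 Å. Which carbon keeps the copper? Cu2-C4 goes from 2.08 Å in the reactant form to 2.01 Å in the transition state and to 1.97 Å in the product form. And the carbene? Cu2-C5 is 1.96 Å in the reactant form, 1.90 Å at the saddle point and 1.93 Å in the product form. What becomes of the alkene? At the saddle point C4-C7 stands at 1.48 Å; it is 1.40 Å in the reactant form and 1.55 Å in the product form. Where does the new bond end up? C7-B1 is 1.56 Å in the product form. No length is given for C7-B1 at the saddle point, where the method is less certain. Does the amine hydrogen H6 reach the ring oxygen O3? The contact H6···O3 stands at 3.0 Å in the transition state, against 3.9 Å in the reactant form and 2.1 Å in the product form.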